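The methoxycarbonyl member is `COC(=O)[C:6]1=[N:4][C@H:2](C)[CH2:7]1>>COC(=O)[C:6](/[N:4]=[CH:2]/C)=[CH2:7]`, and the pentafluorophenyl member is `C[C@@H:2]1[CH2:7][C:6](c2c(F)c(F)c(F)c(F)c2F)=[N:4]1>>C/[CH:2]=[N:4]/[C:6](c1c(F)c(F)c(F)c(F)c1F)=[CH2:7]`.

Taken from left to right as drawn, the one reaction is a four-electron ring opening of a 1-azetine and so is the other.

The single change between the two structures is the group on C6: the methoxycarbonyl member has a methyl ester group there, bonded through its carbonyl carbon, and the pentafluorophenyl member has a benzene ring with five fluorines, bonded through the one ring carbon that bears no fluorine. In each member the left-hand side is a four-membered ring of C2, N4, C6 and C7, with a double bond between C6 and N4. The right-hand side of each member is an open chain that runs from C7, a methylene end, to C6, then N4, then C2.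

The same bonds change in both members. C7-C2 breaks, so the ring is gone. C6-N4 drops to a single bond. N4-C2 rises to a double bond, and C7-C6 rises to a double bond. The right-hand side thus has two double bonds, linked through the single bond between C6 and N4. C2 is a stereocentre on the left-hand side; on the right-hand side it is none.

The changed group sits directly on C6, an atom whose bonds change, on both sides. On the left-hand side, C6 is the ring atom next to C7, one end of the bond that breaks. On the right-hand side, C6 is the chain atom between N4 and C7.

Reactants and products keep their gas-phase structures, and the solvent model is applied to these in a single-point calculation; for both members the reaction energy is taken between the reactant and the product, each at its lowest located minimum, right-hand side less left-hand side; the level B3LYP-D3(BJ)/def2-SVP and electronic energy are common to the four reaction energies; lower means more negative or less positive, and a lower member is named only where the two differ by more than 1.0 kcal/mol.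

The reaction energies in the gas phase are -9.6 kcal/mol (the methoxycarbonyl member) and -5.0 kcal/mol (the pentafluorophenyl member): the methoxycarbonyl member is lower in reaction energy by 4.6 kcal/mol.

The methoxycarbonyl member has a reaction energy of -7.9 kcal/mol in a conductor-like polarizable continuum model of acetonitrile, the pentafluorophenyl member one of -4.2 kcal/mol; the difference comes to 3.7 kcal/mol, and the lower value belongs to the methoxycarbonyl member.

The difference, the pentafluorophenyl member's reaction energy less the methoxycarbonyl member's, is itself a reaction energy: that of a formal exchange, the pentafluorophenyl member's reaction run forwards and the methoxycarbonyl member's run backwards.

The step from the gas phase to the conductor-like model of acetonitrile changes the reaction energy of the methoxycarbonyl member by +1.7 kcal/mol and that of the pentafluorophenyl member by +0.8 kcal/mol; the difference between the two changes by 0.9 kcal/mol, from +4.6 kcal/mol to +3.7 kcal/mol.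

For this class the count runs over 313 pairs, which draw on 264 reactions: a pair's difference changes by a median of 0.4 kcal/mol, against 0.9 kcal/mol for a reaction energy alone, both as sizes; in eight pairs out of ten the change is 0.8 kcal/mol or less; a lower member is named in the gas phase in 232 pairs; in the conductor-like model of acetonitrile that member stays lower in 218, gives way in none, and the call is too close in 14; that count includes this pair.

For one more pair from the class, the difference in the conductor-like model of acetonitrile can be put equal to the one in the gas phase, a rule that is off by 0.8 kcal/mol or less eight times out of ten; the ranking is kept in 218 of 232 ranked pairs; one reaction energy alone shifts by 0.9 kcal/mol in the median, at least double the 0.4 kcal/mol of a difference; the counts compare one setting with the other and give no verdict on the continuum model.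

The rule, applied to this pair, misses by 0.9 kcal/mol, outside the 0.8 kcal/mol allowed; and the methoxycarbonyl member keeps the lower reaction energy from the gas phase to the conductor-like model of acetonitrile.

How often such an estimate holds was counted on some computed cases of the class; for further cases it may hold less often.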